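On the board we have `[C-:5]#[O+:2].C[O:9][C:1](=O)ON>>C[O:9][C:5](=[O:2])[C:1](=O)ON`. The forecaster thought first of an insertion, with carbon monoxide slipping into the single bond between C1 and O9. With no catalyst and no polar medium to help, the forecaster expected a costly step. The lone pair on C5 should attack C1. The forecaster reasoned that the methoxy oxygen and the aminooxy oxygen would make the carbonyl antibond at C1 accessible, which is probably mistaken, since donation from their lone pairs raises that orbital in energy. O9 should then donate into the empty orbital on C5 as it leaves C1. The forecaster expected addition at C1 to run ahead of the oxygen migration, so C1-C5 should be the further developed of the two new bonds, already a stretched single bond, while C5-O9 should remain clearly incomplete. The forecaster judged that C1-O9 would be substantially broken. That should put the transition state in the central part of the path. The forecaster argued that a triangular arrangement would have nothing to stabilise it. Breaking a strong carbon-oxygen bond should add to the bill, and the barrier should stand above ordinary polar steps.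

Let us name the two molecules: partner A is `[C-:5]#[O+:2]`, which bears O2 and C5, and partner B is `C[O:9][C:1](=O)ON`, which bears C1 and O9. Read across the arrow, C1-C5 forms, C5-O9 forms and C1-O9 breaks, while C5 keeps O2 as a carbonyl oxygen. At the transition state the atoms C1, C5 and O9 form a ring of three, and O2 stands outside it.

We begin at the new carbon-carbon bond. Here we compare a C1-C5 distance of 1.53 Å at the product end of the path with a C1-C5 distance of 1.56 Å at the transition state. The forecast of 1.80 Å for C1-C5 is 0.24 Å longer than the calculated value. For the oxygen we set a C5-O9 distance of 1.33 Å at the product end of the path beside a C5-O9 distance of 1.93 Å at the transition state. The forecast of 1.95 Å for C5-O9 is 0.02 Å longer than the calculated value and counts as a hit. For the bond that breaks, we read a C1-O9 distance of 1.34 Å at the reactant end of the path and a C1-O9 distance of 1.71 Å at the transition state.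

Now, how far has each bond come? Bond orders are Wiberg bond orders in the IAO basis and charges are IAO charges, at B3LYP-D3(BJ)/def2-SVP. On that scale we have a bond order of 0.78 for C1-C5 at the transition state, a bond order of 0.36 for C5-O9 and a bond order of 0.47 for C1-O9. For the two forming bonds, C1-C5 has covered 90% of the way to its product bond order, while C5-O9 has covered 32% of the way to its product bond order. For the breaking bond, C1-O9 has covered 57% of the way to its product bond order. Over the whole reorganisation, on average the three forming and breaking bonds stand at 60% of their change in bond order. Where does that leave the saddle point on the path? The blind forecast that the transition state would be central holds: the transition state is central.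

Next the charge between the two partners: partner A has given up 0.20 e of charge at the transition state, and partner B has taken up 0.20 e of charge at the transition state. We turn to the frontier orbitals of the two partners. The gap from the HOMO of partner A to the LUMO of partner B at B3LYP-D3(BJ)/def2-SVP, 11.2 eV, is larger than the gap from the HOMO of partner B to the LUMO of partner A at B3LYP-D3(BJ)/def2-SVP, 6.4 eV.

Now we come to the cost. What follows is electronic energy at ωB97M-V/def2-TZVP on geometries from B3LYP-D3(BJ)/def2-SVP in the gas phase wherever nothing else is named, with each barrier counted from the complex of the two partners. What does it take to bend the two partners into their transition-state geometries? The electronic distortion energy of partner B at B3LYP-D3(BJ)/def2-SVP in the gas phase, 52.9 kcal/mol, is larger than that of partner A, 0.4 kcal/mol. The 0.4 kcal/mol of electronic energy to distort partner A, the 52.9 kcal/mol of electronic energy to distort partner B and the electronic interaction energy of -8.1 kcal/mol between them add up to the barrier of 45.2 kcal/mol in electronic energy above the separated molecules at B3LYP-D3(BJ)/def2-SVP in the gas phase. The path closes with a -3.0 kcal/mol reaction energy in electronic energy between the minima at the two ends of the path at ωB97M-V/def2-TZVP//B3LYP-D3(BJ)/def2-SVP in the gas phase. For the step as a whole the calculation gives a barrier in electronic energy above the complex of the two partners at ωB97M-V/def2-TZVP//B3LYP-D3(BJ)/def2-SVP in the gas phase that comes to 52.7 kcal/mol. The blind forecast of 45.0 kcal/mol for the barrier in electronic energy above the complex of the two partners at ωB97M-V/def2-TZVP//B3LYP-D3(BJ)/def2-SVP in the gas phase lies 7.7 kcal/mol under the calculated value.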